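Two reactants share one frame and differ in one group. In the reaction as drawn, `CO[C:5](=[CH2:2])[O:7][CH2:3][C:1]#[C:6]c1cccnc1>>CO[C:5]([CH2:2][C:6](c1cccnc1)=[C:1]=[CH2:3])=[O:7]`, C5 bears a methoxy group and O7 and is double-bonded to the methylene C2, while O7 leads through C3 to the triple bond between C1 and C6. The bond C2-C6 forms and O7-C3 breaks, and the reacting atoms form a ring of six atoms at the transition state. The group that varies sits on C6, an atom of the forming bond, outside that ring. The 3-pyridyl member is `[CH2:2]=[C:5](OC)[O:7][CH2:3][C:1]#[C:6]c1cccnc1`, with the ring bonded directly to C6; the cyanomethyl member is `[CH2:2]=[C:5](OC)[O:7][CH2:3][C:1]#[C:6]CC#N`, with a methylene between C6 and the cyano group.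

The forecaster reasoned that an aryl group on C6 would conjugate with the forming allene and spread charge or spin there. It expected the pyridyl ring to stabilise the negative charge gathering on C6. The cyano group was expected to act only inductively across its methylene, with no conjugation to C6. The forecaster concluded that the 3-pyridyl member would have the lower barrier, and it guessed how wide the gap would be.

The setting, unless another is named: electronic energy, ωB97M-V/def2-TZVP//B3LYP-D3(BJ)/def2-SVP, the gas phase, with a barrier measured from the reactant at its lowest located minimum. Concerning the ranking of the members, the blind forecast that the 3-pyridyl member would have the lower barrier does not hold: the barrier in electronic energy above the reactant at its lowest located minimum at ωB97M-V/def2-TZVP//B3LYP-D3(BJ)/def2-SVP in the gas phase for the cyanomethyl member, 24.2 kcal/mol, is lower than that for the 3-pyridyl member, 26.8 kcal/mol. The barrier in electronic energy above the reactant at its lowest located minimum at ωB97M-V/def2-TZVP//B3LYP-D3(BJ)/def2-SVP in the gas phase of the 3-pyridyl member lies 2.6 kcal/mol above that of the cyanomethyl member. The blind forecast of 2.5 kcal/mol for the gap by which the 3-pyridyl member would lie below the other, both barriers taken in electronic energy above the reactant at its lowest located minimum at ωB97M-V/def2-TZVP//B3LYP-D3(BJ)/def2-SVP in the gas phase, came out 5.1 kcal/mol too large.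

The transition states come next. By bond order is meant the Wiberg bond order in the IAO basis, by charge the IAO charge, at B3LYP-D3(BJ)/def2-SVP. The varied group stands on C6. The bonds to ask about are C2-C6 and then O7-C3. C2-C6 and O7-C3 are about equally far along at the transition state of the cyanomethyl member. How evenly the two bonds change is given by the synchronicity: the synchronicity at the transition state of the 3-pyridyl member, 0.82, is smaller than that at the transition state of the cyanomethyl member, 0.99. The two members are about the same in the mean share of their change in bond order that the two forming and breaking bonds have made, the charge on C2 and the charge on C6, all at the transition state. The transition state is early in both members.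

At the breaking bond O7-C3, the oxygen end shows a contrast: the charge on O7 at the transition state of the cyanomethyl member, -0.39 e, is more positive than that at the transition state of the 3-pyridyl member, -0.42 e. The carbon end has C3 with a charge of -0.08 e at the transition state of the cyanomethyl member, set beside C3 with a charge of -0.10 e at the transition state of the 3-pyridyl member.

Both paths end at an allene that carries the ester side chain, `C=C=C(CC(=O)OC)c1cccnc1` and `C=C=C(CC#N)CC(=O)OC`. The reaction energy in electronic energy between the reactant and the product, each at its lowest located minimum at ωB97M-V/def2-TZVP//B3LYP-D3(BJ)/def2-SVP in the gas phase for the 3-pyridyl member, -38.2 kcal/mol, is higher than that for the cyanomethyl member, -44.1 kcal/mol. Recounted with the method of the geometries, the barrier in electronic energy above the reactant at its lowest located minimum at B3LYP-D3(BJ)/def2-SVP in the gas phase for the 3-pyridyl member, 22.3 kcal/mol, is higher than that for the cyanomethyl member, 19.5 kcal/mol.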